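`C[C:6](=O)[O:3][N-:8][C:5](=[O:2])[C:9](C)(C)c1ccccc1F`

This case starts from an anion whose formal negative charge stands on N8. That nitrogen has two neighbours in the drawing. On one side lies O3, which carries the acetyl group through C6. On the other side lies C5, a carbonyl carbon double-bonded to O2. Next to C5 stands C9, a quaternary carbon that bears two methyl groups and a fluorophenyl ring, with the fluorine on the ring carbon adjacent to the one attached to C9. The reaction as drawn is `C[C:6](=O)[O:3][N-:8][C:5](=[O:2])[C:9](C)(C)c1ccccc1F>>C[C:6](=O)[O-:3].C[C:9](C)(c1ccccc1F)[N:8]=[C:5]=[O:2]`.

As drawn, from left to right, this step is a Lossen rearrangement of an O-acyl hydroxamate anion to an isocyanate and a carboxylate ion.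

Comparing the two sides, three drawn bonds are at stake. C9-N8 forms, C9-C5 breaks and N8-O3 breaks. C5-N8 rises to a double bond, and C5 stands between N8 and O2 in the isocyanate group of the neutral product. O3 leaves with the acetyl group as the carboxylate ion. C9, with its two methyl groups and its ring, ends up on N8. The drawing fixes which atoms are joined at each end; it leaves open how the changes are arranged along the path and how much energy they cost.

Here the level is B3LYP-D3(BJ)/ma-def2-SVP (with p functions on hydrogen) in a conductor-like polarizable continuum model of water, energies are told in electronic energy and a barrier is measured from the minimum at the reactant end of the path, save where something else is named; the geometries were optimised in that medium too. By bond order is meant the Wiberg bond order in the IAO basis.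

With three drawn bonds in play, do they change together or one after the other? Along the path C9-N8 lags behind N8-O3, and along the path C9-C5 changes before C9-N8. Along the path the bonds change in one stage.

The next matter is the saddle point of this path. Where does the transition state lie? The transition state is reached at 35% of the stretch of the path in which the bonds change. Judged by how far the bond changes have come at the transition state, 47% on average (under 40% early, over 60% late), the transition state is central; the per cent of the stretch says where it lies on the way, which is another measure.

C9 has C5 as its partner in the reactant and N8 in the product, and N8 carries O3 in the reactant alone. Around C9 and N8, at 35% of the stretch of the path in which the bonds change, the electronic energy at B3LYP-D3(BJ)/ma-def2-SVP (with p functions on hydrogen) in a conductor-like polarizable continuum model of water is 26.4 kcal/mol above the minimum at the reactant end of the path, with C9-N8 at 2.22 Å (bond order 0.23), C9-C5 at 1.89 Å (0.46), N8-O3 at 2.10 Å (0.29). The barrier of the step is computed as a 26.4 kcal/mol barrier at B3LYP-D3(BJ)/ma-def2-SVP (with p functions on hydrogen) in a conductor-like polarizable continuum model of water, in electronic energy, above the minimum at the reactant end of the path. Beside it stands a 32.4 kcal/mol barrier at ωB97M-V/def2-TZVP//B3LYP-D3(BJ)/ma-def2-SVP (with p functions on hydrogen) in a conductor-like polarizable continuum model of water, in electronic energy, above the minimum at the reactant end of the path.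

How do the three drawn bonds stand against one another at the transition state? At the transition state, N8-O3 is further along than C9-N8, at the transition state, C9-N8 is less advanced than C9-C5, and at the transition state, C9-C5 is less advanced than N8-O3. At what point of the stretch does each of them reach half of its change? N8-O3 reaches half of its change at 27% of the stretch of the path in which the bonds change, C9-C5 reaches half of its change at 35% of that stretch, and C9-N8 reaches half of its change at 60% of that stretch.

The bond to read next is C9-N8, the new one, beside C9-C5 and N8-O3. For these three, at 99% of the stretch of the path in which the bonds change, the electronic energy at B3LYP-D3(BJ)/ma-def2-SVP (with p functions on hydrogen) in a conductor-like polarizable continuum model of water is 15.0 kcal/mol below the minimum at the reactant end of the path, with C9-N8 at 1.53 Å (bond order 0.84), C9-C5 at 2.21 Å (0.05), N8-O3 at 2.79 Å (0.01). From the point at 99% of that stretch the energy has 21.6 kcal/mol yet to fall to the minimum at the product end of the path. The step has a reaction energy of -36.6 kcal/mol at B3LYP-D3(BJ)/ma-def2-SVP (with p functions on hydrogen) in a conductor-like polarizable continuum model of water, in electronic energy, between the minima at the two ends of the path.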